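`Cc1ccc(-[c:9]2[n:3][s:2][c:7](=O)[o:6]2)cc1>>Cc1ccc([C:9]#[N+:3][S-:2])cc1.O=[C:7]=[O:6]`

`O=[c:7]1[o:6][c:9](-c2ccc(Cl)cc2)[n:3][s:2]1>>O=[C:7]=[O:6].Clc1ccc([C:9]#[N+:3][S-:2])cc1`

The two reactions drawn here belong to one class: read from left to right, each is a loss of carbon dioxide from a 1,3,4-oxathiazol-2-one to a nitrile sulfide.

One swap separates the two structures: the 4-methylphenyl member has a methyl group at the para position of its benzene ring, and the 4-chlorophenyl member has a chlorine atom there. The rest of the two drawings is identical. Each starting material is a five-membered ring made of C9, N3, S2, C7 and O6, with a carbonyl oxygen on C7 and the substituted benzene ring on C9. In both reactions two ring bonds break, C9-O6 and S2-C7, and the ring falls into two pieces. C7 leaves with O6 and the carbonyl oxygen as carbon dioxide, and C7-O6 rises to a double bond. The other piece keeps the chain C9, N3, S2 and is the nitrile sulfide: C9-N3 is drawn as a triple bond, N3 carries a formal plus charge and S2 a formal minus charge. The benzene ring is bonded directly to C9, an atom that loses a bond; the methyl group or chlorine atom sits further off, across the ring from C9.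

A gap is called only where it is larger than 1.0 kcal/mol; the level and the medium stay the same throughout: B3LYP-D3(BJ)/def2-SVP, in the gas phase; both kinds of energy rest on the geometries computed at B3LYP-D3(BJ)/def2-SVP, and the harmonic frequencies are computed there too; the zero of both barriers is the reactant at its lowest located minimum; the free energies are for 298.15 K, each molecule taken as an ideal gas at 1 atm.

The 4-methylphenyl member comes to a barrier of 33.5 kcal/mol in electronic energy, the 4-chlorophenyl member to one of 34.2 kcal/mol, a gap of 0.7 kcal/mol: too close to call.

For the 4-methylphenyl member the barrier in free energy is 29.3 kcal/mol, for the 4-chlorophenyl member it is 30.9 kcal/mol; between the two lies a gap of 1.6 kcal/mol, the 4-methylphenyl member being the lower.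

The 4-methylphenyl member's barrier moves by -4.2 kcal/mol from electronic energy to free energy, the 4-chlorophenyl member's by -3.3 kcal/mol; the 4-chlorophenyl member's barrier less the 4-methylphenyl member's makes a gap of +0.7 kcal/mol before the change and of +1.6 kcal/mol after, a move of 0.9 kcal/mol.

For the 189 pairs counted in this class, which 157 reactions make up, a barrier's move has a median size of 3.3 kcal/mol, a gap's move one of 0.2 kcal/mol, and eight of ten gaps move by no more than 0.5 kcal/mol; taken over the 73 pairs whose gap is called in electronic energy: the same order in free energy in 64, the other order in none, too close to call in 9; this pair is one of those counted.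

If a further pair of this class is in question, take the gap in electronic energy as the estimate of the gap in free energy, usually to within 0.5 kcal/mol; a barrier by itself moves by 3.3 kcal/mol in the median, at least twice as far as a gap (0.2 kcal/mol); these numbers leave aside how near the harmonic treatment comes to the truth.

With 0.9 kcal/mol, the move of this pair's gap lies beyond the allowance of 0.5 kcal/mol; the order of the two is too close to call in electronic energy and called in free energy, with the 4-methylphenyl member the lower.

How often such an estimate holds was counted on some computed cases of the class; for further cases it may hold less often.

Outside that comparison, on the same geometries, the more reliable ωB97M-V/def2-TZVP gives electronic barriers of 41.1 kcal/mol for the 4-methylphenyl member and 42.0 kcal/mol for the 4-chlorophenyl member.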